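Six atoms make the ring in which the bonds change, four from a diene and two from an aldehyde. Here is the bromo member as drawn: `Br/[CH:7]=[CH:9]/[CH:1]=[CH2:6].Fc1c(F)c(F)c(C[CH:5]=[O:3])c(F)c1F>>Fc1c(F)c(F)c(C[C@@H:5]2[CH2:6][CH:1]=[CH:9][C@@H:7](Br)[O:3]2)c(F)c1F`. Walk round the ring from the open end of the diene. C6 is the terminal methylene carbon, double-bonded to C1; C1 is singly bonded to C9; C9 is double-bonded to C7, and C7 carries the bromine. The aldehyde `[O:3]=[CH:5]Cc1c(F)c(F)c(F)c(F)c1F` brings the other two ring atoms, C5 and O3, joined by the carbonyl double bond. C5 also holds a methylene that leads to a pentafluorophenyl ring.

Two bonds form: C6-C5 is a new carbon-carbon bond and C7-O3 a new carbon-oxygen bond. No bond breaks outright as drawn; the rest is a shift of double bonds. C1-C9 rises to a double bond, C6-C1 drops to a single bond, C9-C7 drops to a single bond, and C5-O3 drops to a single bond. The product `Fc1c(F)c(F)c(C[C@@H:5]2[CH2:6][CH:1]=[CH:9][C@@H:7](Br)[O:3]2)c(F)c1F` is a six-membered ring holding one oxygen, with its one carbon-carbon double bond between C1 and C9.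

The aldehyde is identical in every member. What differs is one group, and it stands on C7, a reacting atom itself, the carbon that takes up the oxygen. C6, the other diene carbon that gains a new bond, stands at the opposite end of the diene, three bonds from C7. The four dienes are `[CH2:6]=[CH:1]/[CH:9]=[CH:7]/Br`, `[CH2:6]=[CH:1]/[CH:9]=[CH:7]/[N+](=O)[O-]`, `[CH2:6]=[CH:1]/[CH:9]=[CH:7]/Cl` and `[CH2:6]=[CH:1]/[CH:9]=[CH:7]/C(F)(F)F`. As drawn they fall into three sorts. In the bromo and chloro members a single halogen atom is bonded to C7. In the nitro member C7 is bonded to a nitrogen with a formal plus charge and two oxygens, one of them with a formal minus charge. In the trifluoromethyl member C7 is bonded to a carbon that carries three fluorines. In all four products the group ends up on a ring carbon bonded to the ring oxygen, and the pentafluorophenyl arm ends up on the other carbon bonded to that oxygen.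

Anyone choosing among these dienes has plain questions. How high is the climb from diene and aldehyde to the transition state in each case? How far apart do the four stand? And which other quantity moves from member to member along with that climb?

What follows is electronic energy at ωB97M-V/def2-TZVP on geometries from B3LYP-D3(BJ)/def2-SVP in the gas phase, with each barrier counted from the separated molecules, wherever nothing else is named. The members are compared by their exo transition states, and the endo ones are left out. Lining up the four dienes against the aldehyde, the calculation places them, in rising order of the barrier in electronic energy above the separated molecules at ωB97M-V/def2-TZVP//B3LYP-D3(BJ)/def2-SVP in the gas phase: the chloro member, 24.3 kcal/mol, and the bromo member, 24.6 kcal/mol, about the same; the trifluoromethyl member, 26.7 kcal/mol, and the nitro member, 27.4 kcal/mol, about the same. The series spans a range of 3.1 kcal/mol between the lowest and the highest value of the barrier in electronic energy above the separated molecules at ωB97M-V/def2-TZVP//B3LYP-D3(BJ)/def2-SVP in the gas phase in the series.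

A first thing to look at is the overall energy change from the starting molecules to the ring. For the bromo diene the calculation arrives at a reaction energy for the bromo member of -35.1 kcal/mol in electronic energy between the separate, relaxed molecules of the two sides at ωB97M-V/def2-TZVP//B3LYP-D3(BJ)/def2-SVP in the gas phase. The nitro diene comes out with a reaction energy for the nitro member of -33.4 kcal/mol in electronic energy between the separate, relaxed molecules of the two sides at ωB97M-V/def2-TZVP//B3LYP-D3(BJ)/def2-SVP in the gas phase. The chloro diene has a reaction energy for the chloro member of -34.2 kcal/mol in electronic energy between the separate, relaxed molecules of the two sides at ωB97M-V/def2-TZVP//B3LYP-D3(BJ)/def2-SVP in the gas phase. The trifluoromethyl diene stands at a reaction energy for the trifluoromethyl member of -30.1 kcal/mol in electronic energy between the separate, relaxed molecules of the two sides at ωB97M-V/def2-TZVP//B3LYP-D3(BJ)/def2-SVP in the gas phase. Does the reaction energy go along with the barrier here?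

Among the four members, in every pair that differs in both, the lower barrier in electronic energy above the separated molecules at ωB97M-V/def2-TZVP//B3LYP-D3(BJ)/def2-SVP in the gas phase goes with the lower reaction energy between the separate, relaxed molecules of the two sides; in one further pair the barrier differs though the reaction energy does not.

Now to the atoms of the ring. Charges are IAO charges and bond orders are Wiberg bond orders in the IAO basis, at B3LYP-D3(BJ)/def2-SVP. The group stands on C7. The next thing to ask about is the charge on that atom. The calculation has C7 with a charge of -0.06 e at the transition state of the bromo member and C7 with a charge of 0.05 e at the transition state of the nitro member. The other two show C7 with a charge of -0.01 e at the transition state of the chloro member and C7 with a charge of -0.04 e at the transition state of the trifluoromethyl member. Does the charge on C7 go along with the barrier?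

Among the four members, in two of the three pairs that differ in both, the lower barrier in electronic energy above the separated molecules at ωB97M-V/def2-TZVP//B3LYP-D3(BJ)/def2-SVP in the gas phase goes with the more negative charge on C7 at the transition state, in the other one with the more positive: the two do not go one way together; in one further pair the barrier differs though that charge does not.

Next come the two new bonds. How far has each got by the transition state, and which of them has come further? The transition state is central in all four members. C6-C5 has made 50% of its change in bond order at the transition state of the bromo member, and C6-C5 has made 50% of its change in bond order at the transition state of the nitro member. In the other two members, C6-C5 has made 50% of its change in bond order at the transition state of the chloro member, and C6-C5 has made 47% of its change in bond order at the transition state of the trifluoromethyl member. On the oxygen side, in rising order of the share of its change in bond order that C7-O3 has made at the transition state: the bromo member, 31%, and the chloro member, 31%, about the same; the trifluoromethyl member, 38%, and the nitro member, 39%, about the same. Setting the two new bonds against each other, C6-C5 is further along than C7-O3 at the transition state of the bromo member, and at the transition state of the chloro member, C6-C5 is further along than C7-O3.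

Then there is the plain distance between C7 and O3. In the optimised structures, in rising order of the length of C7-O3 at the transition state: the nitro member, 1.98 Å, and the trifluoromethyl member, 2.00 Å, about the same; the bromo member, 2.06 Å, and the chloro member, 2.06 Å, about the same. And does that distance go along with the barrier?

Among the four members, in every pair that differs in both, the lower barrier in electronic energy above the separated molecules at ωB97M-V/def2-TZVP//B3LYP-D3(BJ)/def2-SVP in the gas phase goes with the longer C7-O3 distance at the transition state.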